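B: In `C[C-:5]([CH:7]=[CH2:1])[N+:6]#[C:9]c1cc(F)cc(F)c1>>C[C:5]1=[CH:7][CH2:1][C:9](c2cc(F)cc(F)c2)=[N:6]1`, where on the path does the top of the climb lie, and how high is it?

A: Start with the drawing. C5 carries the formal negative charge, and N6 the formal positive one. C5 also bears a methyl group and the vinyl carbons C7 and C1. N6 is triply bonded to C9, and C9 bears a phenyl ring with two fluorines.

B: What has to change?

A: C9-C1 forms, and nothing breaks. The product is drawn with a five-membered ring. C7-C1 drops to a single bond, N6-C9 drops to a double bond, and C5-C7 rises to a double bond.

B: Give the step its name.

A: The step drawn here, read from left to right, is a 1,5-electrocyclisation of a C-vinyl nitrile ylide.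

B: Is there an intermediate on the way, or does a single saddle point separate the two ends?

A: The path runs in one stage.

B: Then go to that saddle point. How far apart are the two ends of the new bond?

A: The optimised structure has C9-C1 at 2.45 Å at the transition state, against C9-C1 at 1.51 Å at the product end of the path.

B: And how much bonding is there between them?

A: Bond orders are Wiberg bond orders in the IAO basis and charges are IAO charges, at B3LYP-D3(BJ)/def2-SVP. The new link stands at a bond order of 0.31 for C9-C1 at the transition state. C9-C1 has made 24% of its change in bond order.

B: What about the bonds of the old skeleton?

A: Along the vinyl unit the calculation has a bond order of 1.60 for C7-C1 and a bond order of 1.30 for C5-C7. Next to the nitrogen there is a bond order of 1.39 for C5-N6.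

B: Which end of the new bond carries the negative charge, and does that shift on the way up?

A: For one end there is -0.06 e on C9 at the reactant end of the path and 0.02 e on C9 at the transition state. The other end shows -0.29 e on C1 at the reactant end of the path and -0.31 e on C1 at the transition state.

B: So where does that put the saddle point?

A: This is an early transition state.

B: Now the height, please, and state the terms.

A: Unless something else is named, an energy here is an electronic energy at ωB97M-V/def2-TZVP on geometries from B3LYP-D3(BJ)/def2-SVP in the gas phase and a barrier is counted from the minimum at the reactant end of the path. For the climb the calculation gives a barrier of 8.4 kcal/mol above the minimum at the reactant end of the path, in electronic energy at ωB97M-V/def2-TZVP//B3LYP-D3(BJ)/def2-SVP in the gas phase.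

B: And where does the step end?

A: The path closes with a reaction energy of -53.9 kcal/mol between the minima at the two ends of the path, in electronic energy at ωB97M-V/def2-TZVP//B3LYP-D3(BJ)/def2-SVP in the gas phase.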